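`Brc1cccc[c:4]1[N+:2]#[C-:7]`

On the benzene ring of this molecule, an isocyanide group and a bromine atom sit on neighbouring carbons. The ring carbon C4 bears the group through its nitrogen, N2, and the carbon next to C4 bears the bromine. The reaction as drawn is `Brc1cccc[c:4]1[N+:2]#[C-:7]>>Brc1cccc[c:4]1[C:7]#[N:2]`. As drawn, from left to right, this step is a rearrangement of an isocyanide to a nitrile. The ring has six carbons, and the four positions free of substituents carry hydrogen. In the reactant, C4 has three neighbours: N2 and two ring carbons, one bearing the bromine and the other bearing hydrogen. N2 has two neighbours, C4 and C7, and carries a formal positive charge. C7 is the terminal atom of the group: it is bonded to N2 alone, by a triple bond, and carries a formal negative charge. The bromine stands one ring bond away from C4 and is attached to neither N2 nor C7. Two bonds change between the drawn structures. C4-C7 forms, joining the ring carbon to the atom at the end of the group, and C4-N2 breaks, detaching the nitrogen from the ring. The triple bond between N2 and C7 is drawn on both sides, and the carbon-bromine bond and the bonds of the ring are untouched as drawn. No atom enters or leaves, so reactant and product are isomers. In the product, C4 bears C7, a nitrile carbon triply bonded to N2; N2 is now the terminal atom, and neither atom carries a formal charge. Counted from the reactant at its lowest located minimum: electronic energies, gas phase, geometries from B3LYP-D3(BJ)/def2-SVP throughout. Between B3LYP/def2-SVP and B3LYP-D3(BJ)/def2-SVP this step's barrier moves by +0.3 kcal/mol: from 42.0 kcal/mol to 42.3 kcal/mol. That move has a median of +0.2 kcal/mol in its class (192 steps computed alike) and runs from -0.1 kcal/mol to +0.4 kcal/mol in eight of ten: this step lies inside that span. Between B3LYP/def2-SVP and B3LYP-D3(BJ)/def2-SVP the class's median move is small, +0.2 kcal/mol: on a next step of this class computed alike it is the allowance that counts: 0.3 kcal/mol around the barrier at B3LYP/def2-SVP with the median added, as in eight of ten or more of these steps. Held against this step: the sum, 42.2 kcal/mol, lies 0.1 kcal/mol from the barrier at B3LYP-D3(BJ)/def2-SVP, 42.3 kcal/mol: inside the allowance.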